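Every bond stays in place across this step, and the amide, the thiazole with its phenyl group, and the benzene ring bearing the oxadiazole and its trifluoromethyl group appear unchanged on both sides. The molecule is drawn here: `O=C(N[CH2:6][C:5]1([CH2:1][CH2:4][O:2][CH2:8][CH2:3]1)[c:7]1cnc(-c2ccccc2)s1)c1ccc(-c2nc(C(F)(F)F)on2)cc1`. Reading the labels, the moving ring runs C5-C1-C4-O2-C8-C3 and returns to C5. Atom C5 also carries C6, the methylene leading to the amide nitrogen, and C7, a carbon of the thiazole. What happens here is a tetrahydropyran ring moving out of its chair. The chair is the one in which C6 on C5 is equatorial and C7 on C5 is axial. The origin of both energies and geometries is OrbMol v2, which is a neural network potential.

The forecaster treated the bare ring as a cyclohexane, whose exit from the chair passes through a half-chair-like region of eclipsed torsions and ends in a twist-boat lying well above the chair but short of the barrier top. The ring oxygen, which carries no hydrogens to eclipse, was thought to ease this slightly, its shorter bonds being offset by a stiffer ring. At quaternary C5, opposite O2, the forecaster pictured the thiazole pressing against the axial hydrogens on C4 and C8, a real but limited strain, as the aromatic ring can turn edge-on, and one that the twist-boat partly relieves by splaying those contacts. The geminal pair was taken to pinch the ring angle at C5 and make the torsions around it harder to eclipse, a penalty in the transition region that the relief of axial strain partly cancelled. The amide and its long aryl tail were judged remote, likely to follow along with little net change, apart from a possible gain if the amide hydrogen reached the ring oxygen in the twist-boat. The forecaster therefore committed to a barrier slightly below the parent's and an end state well under that barrier.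

The computation finds a clear path. The ring starts as a chair and finishes as a twist-boat. Barriers count from the first minimum, as gas-phase electronic energy. The ring makes a climb of 10.0 kcal/mol to the saddle point. A single initial conformer lies behind the barrier. The step ends 5.9 kcal/mol above its start, leaving 4.1 kcal/mol for the reverse step. The ring's puckering amplitude is 0.57 Å in the chair, 0.57 Å at the top of the barrier and 0.78 Å in the twist-boat. The potential stands in for ωB97M-V/def2-TZVPD.

The verdicts follow. On the barrier the forecaster named 9.8 kcal/mol, which is 0.2 kcal/mol too low. The guess for end minus start, 4.6 kcal/mol, came out 1.3 kcal/mol too low. A chair with an axial group need not be the lower of the ring's two chairs. Other ways out of this chair, and the other chair, were not computed.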